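Question: when the nitrone `CC[N+:3](=[CH2:6])[O-:9]` adds to the terminal alkyne `c1ccc(C[C:2]#[CH:1])nc1`, how do the two possible orientations compare at their transition states and in their barriers?

In the nitrone, N3 carries the ethyl group, the oxygen O9 and the methylene end C6. N3 has the formal positive charge and O9 the formal negative one, and C6 bears hydrogens alone. In the alkyne, C1 is the terminal carbon with its hydrogen. C2 bears the pyridylmethyl group, a methylene that links the triple bond to the pyridine ring at the ring carbon next to the ring nitrogen.

C6 and O9 must each bond to one alkyne carbon, and this can happen in two ways. On the substituted carbon at carbon path, `CC[N+:3](=[CH2:6])[O-:9].c1ccc(C[C:2]#[CH:1])nc1>>CC[N:3]1[CH2:6][C:2](Cc2ccccn2)=[CH:1][O:9]1`, C6-C2 forms and O9-C1 forms. On the substituted carbon at oxygen path, `CC[N+:3](=[CH2:6])[O-:9].c1ccc(C[C:2]#[CH:1])nc1>>CC[N:3]1[CH2:6][CH:1]=[C:2](Cc2ccccn2)[O:9]1`, C6-C1 forms and O9-C2 forms. Each product has a ring of five atoms, and C6-N3 drops to a single bond and C1-C2 to a double bond in both. In `CC[N:3]1[CH2:6][C:2](Cc2ccccn2)=[CH:1][O:9]1` the ring runs N3, C6, C2, C1, O9, and the pyridylmethyl group stands on C2 next to the methylene carbon C6. In `CC[N:3]1[CH2:6][CH:1]=[C:2](Cc2ccccn2)[O:9]1` the ring runs N3, C6, C1, C2, O9, and the same group stands on C2 next to O9.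

The forecaster reasoned that the pyridylmethyl group would act much like a plain alkyl group. It reasoned, probably mistakenly, that the orbital match should pair the nitrone oxygen with the terminal carbon C1; for an alkyl alkyne the usual match pairs that oxygen with the substituted carbon C2. The forecaster thought that C6 could approach the substituted C2 with ease. It judged that oxygen attack at C2 would be less favourable. The forecaster expected that the substituted carbon at carbon path would have the lower barrier.

The setting, unless another is named: electronic energy, ωB97M-V/def2-TZVP//B3LYP-D3(BJ)/def2-SVP, the gas phase, with a barrier measured from the separated molecules. The blind forecast that the substituted carbon at carbon path would have the lower barrier does not hold: the barrier in electronic energy above the separated molecules at ωB97M-V/def2-TZVP//B3LYP-D3(BJ)/def2-SVP in the gas phase on the substituted carbon at oxygen path, 13.2 kcal/mol, and that on the substituted carbon at carbon path, 13.4 kcal/mol, are about the same.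

Now the geometry of the two saddle points. In each one the reacting atoms form a ring of five atoms. One optimised structure has C6-C2 at 2.15 Å and O9-C1 at 2.11 Å at the transition state of the substituted carbon at carbon path, and the other has C6-C1 at 2.13 Å and O9-C2 at 2.22 Å at the transition state of the substituted carbon at oxygen path. The transition state is early in both paths.

Set side by side, the barrier in electronic energy above the separated molecules at ωB97M-V/def2-TZVP//B3LYP-D3(BJ)/def2-SVP in the gas phase of the substituted carbon at carbon path and that of the substituted carbon at oxygen path lie 0.2 kcal/mol apart, which counts as about the same. The substituted carbon at oxygen path and the substituted carbon at carbon path lie too close to name a winner.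

Next come the charges at the two saddle points. The bond orders are of Wiberg's kind, in the IAO basis and the charges are IAO charges, at B3LYP-D3(BJ)/def2-SVP. The charge on C6 at the transition state of the substituted carbon at oxygen path, -0.18 e, and that at the transition state of the substituted carbon at carbon path, -0.19 e, are about the same. At the nitrone oxygen, the charge on O9 at the transition state of the substituted carbon at oxygen path, -0.47 e, is more negative than that at the transition state of the substituted carbon at carbon path, -0.43 e. Where C2 meets the oxygen, the alkyne carbons carry -0.27 e on C1 at the transition state of the substituted carbon at oxygen path and 0.03 e on C2. Where C2 meets C6, they carry -0.17 e on C1 at the transition state of the substituted carbon at carbon path and -0.09 e on C2.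

The two ring products remain to be compared. The reaction energy in electronic energy between the separate, relaxed molecules of the two sides at ωB97M-V/def2-TZVP//B3LYP-D3(BJ)/def2-SVP in the gas phase on the substituted carbon at oxygen path, -51.6 kcal/mol, is lower than that on the substituted carbon at carbon path, -49.7 kcal/mol.

Finally, the barriers at the level of the geometries: the barrier in electronic energy above the separated molecules at B3LYP-D3(BJ)/def2-SVP in the gas phase on the substituted carbon at oxygen path, 7.0 kcal/mol, and that on the substituted carbon at carbon path, 7.5 kcal/mol, are about the same.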